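Both paths start from one molecule, `c1cc([C:5]2=[CH:1][CH:3]=[CH:9][C@@H:6]2[SiH3:4])co1`, and both begin by giving up the same bond. The molecule has a five-membered carbon ring, with C5, C1, C3, C9 and C6 in that order around it. A furan ring hangs on C5, and C5-C1 and C3-C9 are drawn double. C6 is the one ring carbon that carries a silyl group, through Si4, along with its hydrogen. C6 has two ring neighbours, C5 and C9, and these are the two places Si4 can go. Each path is a single step, and Si4-C6 breaks in both.

Path 2 goes to C5, the neighbour that carries the furan ring: `c1cc([C:5]2=[CH:1][CH:3]=[CH:9][C@@H:6]2[SiH3:4])co1>>c1cc([C@:5]2([SiH3:4])[CH:6]=[CH:9][CH:3]=[CH:1]2)co1`. Here Si4-C5 forms. C5-C1 and C3-C9 each drop to a single bond, while C6-C9 and C1-C3 each rise to a double bond. The product, `[SiH3]C1(c2ccoc2)C=CC=C1`, has silicon and furan on the same ring carbon.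

Path 1 goes to C9, the neighbour with only a hydrogen: `c1cc([C:5]2=[CH:1][CH:3]=[CH:9][C@@H:6]2[SiH3:4])co1>>c1cc([C:5]2=[CH:6][C@@H:9]([SiH3:4])[CH:3]=[CH:1]2)co1`. Here Si4-C9 forms. C1-C5 and C9-C3 each drop to a single bond, while C6-C5 and C3-C1 each rise to a double bond. The product, `[SiH3:4][C@H:9]1[CH:3]=[CH:1][C:5](c2ccoc2)=[CH:6]1`, keeps the furan ring on a doubly bonded C5 and has silicon on C9, with one ring carbon between them.

So the same silyl group travels the same distance around the ring, and the open points are these. How is Si4 placed between its old and new carbon at each saddle point? How high is each barrier? What differs between the two saddle points?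

Some conventions for later reading: charges are IAO charges and bond orders are Wiberg bond orders in the IAO basis, at B3LYP-D3(BJ)/def2-SVP.

Path 2 comes first. Si4-C5 at the transition state of path 2, 2.17 Å, and Si4-C6, 2.19 Å, are about the same.

Now path 1, with the same question. Si4-C9 at the transition state of path 1, 2.14 Å, and Si4-C6, 2.15 Å, are about the same.

As for the position along each path, the transition state is central in both paths.

Now the heights, from the shared reactant. Unless something else is named, an energy here is an electronic energy at ωB97M-V/def2-TZVP on geometries from B3LYP-D3(BJ)/def2-SVP in the gas phase and a barrier is counted from the reactant at its lowest located minimum. Taking the paths in order of their numbers, from path 1 to path 2 the barrier in electronic energy above the reactant at its lowest located minimum at ωB97M-V/def2-TZVP//B3LYP-D3(BJ)/def2-SVP in the gas phase goes up by 1.8 kcal/mol, from 13.8 kcal/mol to 15.6 kcal/mol.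

That settles the comparison between these two. Path 1 is favoured over path 2, of the paths computed.

What separates the two saddle points? The bond that both paths break is the obvious place to look. Si4-C6 at the transition state of path 1, 2.15 Å, is shorter than that bond at the transition state of path 2, 2.19 Å.

Next, the charges on the atoms the paths share. The two paths are about the same in the charge on Si4 and the charge on C6, all at the transition state.

The receiving carbon is a different atom on each path, and its charge is worth writing down. Path 1 has -0.25 e on C9 at the transition state of path 1, and path 2 has -0.09 e on C5 at the transition state of path 2.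

The two products are different molecules, with the furan ring and silicon on one carbon in one and apart in the other. Comparing their energies, the reaction energy in electronic energy between the reactant and the product, each at its lowest located minimum at ωB97M-V/def2-TZVP//B3LYP-D3(BJ)/def2-SVP in the gas phase on path 2, 5.4 kcal/mol, is higher than that on path 1, 0.8 kcal/mol.

One last note for my own use, on the geometry calculation itself: the barrier in electronic energy above the reactant at its lowest located minimum at B3LYP-D3(BJ)/def2-SVP in the gas phase on path 1, 15.6 kcal/mol, is lower than that on path 2, 18.1 kcal/mol.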